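On seeing `COC(=O)[C:1](S(C)(=O)=O)=[N+:2]=[N-:4].N#CC[C:7]#[CH:3]>>COC(=O)[C@@:1]1(S(C)(=O)=O)[N:2]=[N:4][CH:3]=[C:7]1CC#N`, the forecaster reasoned that the ester and methylsulfonyl groups on C1 would leave the dipole electron-poor. As drawn, from left to right, this step is a 1,3-dipolar cycloaddition of a diazo compound to an alkyne. Partner A is `COC(=O)[C:1](=[N+:2]=[N-:4])S(C)(=O)=O`, which bears C1, N2 and N4, and partner B is `[CH:3]#[C:7]CC#N`, which bears C3 and C7. In the drawing, C1 bears the ester and the methylsulfonyl group, N4 is the terminal nitrogen, C3 is the terminal alkyne carbon and C7 carries the cyanomethyl group. Two bonds form, C1-C7 and N4-C3, and they close a five-membered ring of C1, N2, N4, C3 and C7. C1-N2 drops to a single bond, and the triple bond C7-C3 drops to a double bond.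

The forecaster reasoned that neither partner would be strongly polarized toward the other, and it inferred its estimate of the barrier from that. The forecaster reasoned that the diazo carbon C1 should be the more nucleophilic end and would engage the internal alkyne carbon C7, which it took, probably mistakenly, for the more electron-rich one (in such an alkyne that is usually the terminal carbon, C3). It expected C1-C7 to be the more advanced bond at the transition state, and it expected N4-C3 to lag behind. Both forming bonds should still be far from their final lengths and the alkyne should be only partially bent, so the forecaster concluded that the transition state would be early.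

The optimised geometry comes next, with the two new bonds taken one at a time. The path ends with C1-C7 at 1.49 Å at the product end of the path, and the saddle point has C1-C7 at 2.28 Å at the transition state. The forecast of 2.22 Å for C1-C7 came out 0.06 Å too short, which counts as a hit. The bond at the nitrogen end finishes as N4-C3 at 1.42 Å at the product end of the path, and the saddle point shows N4-C3 at 2.13 Å at the transition state. The forecast of 2.52 Å for N4-C3 came out 0.39 Å too long.

How far have the bonds travelled at this point? Bond orders are Wiberg bond orders in the IAO basis and charges are IAO charges, at B3LYP-D3(BJ)/def2-SVP. The two new bonds show C1-C7 with a bond order of 0.29 at the transition state and N4-C3 with a bond order of 0.34. The three bonds that change their computed order stand at C1-N2 with a bond order of 1.23, C7-C3 with a bond order of 2.51 and N2-N4, which is drawn as a double bond on both sides, with a bond order of 2.28. C1-C7 has covered 29% of the way to its product bond order, and N4-C3 has covered 30% of the way to its product bond order. The forecast that C1-C7 would lead and N4-C3 lag behind does not hold. The two forming bonds have made 30% of their change in bond order on average. The blind forecast that the transition state would be early holds: this is an early transition state. The pairing of the new bonds comes with a synchronicity of 0.98 at the transition state. Along the path N4-C3 and C1-C7 change together, and the path runs in one stage.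

The frontier orbitals of the separate molecules are the next thing to look at. Partner A has the HOMO of partner A at -7.5 eV at B3LYP-D3(BJ)/def2-SVP and the LUMO of partner A at -2.7 eV at B3LYP-D3(BJ)/def2-SVP. Partner B has the HOMO of partner B at -8.1 eV at B3LYP-D3(BJ)/def2-SVP and the LUMO of partner B at 0.0 eV at B3LYP-D3(BJ)/def2-SVP. The gap from the HOMO of partner A to the LUMO of partner B at B3LYP-D3(BJ)/def2-SVP, 7.5 eV, is larger than the gap from the HOMO of partner B to the LUMO of partner A at B3LYP-D3(BJ)/def2-SVP, 5.4 eV.

What does the climb to this saddle point cost? What follows is electronic energy at ωB97M-V/def2-TZVP on geometries from B3LYP-D3(BJ)/def2-SVP in the gas phase wherever nothing else is named, with each barrier counted from the separated molecules. The step as a whole comes with a -50.6 kcal/mol reaction energy in electronic energy between the separate, relaxed molecules of the two sides at ωB97M-V/def2-TZVP//B3LYP-D3(BJ)/def2-SVP in the gas phase. Reaching the saddle point means distorting both molecules out of their relaxed shapes. The 24.3 kcal/mol of electronic energy to distort partner A, the 11.8 kcal/mol of electronic energy to distort partner B and the electronic interaction energy of -26.5 kcal/mol between them add up to the barrier of 9.6 kcal/mol in electronic energy above the separated molecules at B3LYP-D3(BJ)/def2-SVP in the gas phase. Of the two partners, the electronic distortion energy of partner B at B3LYP-D3(BJ)/def2-SVP in the gas phase, 11.8 kcal/mol, is smaller than that of partner A, 24.3 kcal/mol. Continuum media are the next question. Going from the gas phase to the SMD (solvation model based on density) continuum model of toluene at B3LYP-D3(BJ)/def2-SVP, in electronic energy, raises the barrier, counted from the separated molecules, by 2.2 kcal/mol. For the second solvent, going from the gas phase to the SMD (solvation model based on density) continuum model of acetonitrile at B3LYP-D3(BJ)/def2-SVP, in electronic energy, raises the barrier, counted from the separated molecules, by 4.0 kcal/mol. Back to the choice of method: keeping the structures of the saddle point and of the minima on both sides as B3LYP-D3(BJ)/def2-SVP gave them, the barrier in electronic energy above the separated molecules in the gas phase is 9.6 kcal/mol at B3LYP-D3(BJ)/def2-SVP, 15.9 kcal/mol at B3LYP-D3(BJ)/def2-TZVP, 14.4 kcal/mol at M06-2X/6-31G(d), 21.2 kcal/mol at ωB97X-D/def2-TZVP and 17.8 kcal/mol at ωB97M-V/def2-TZVP. The blind forecast of 14.0 kcal/mol for the barrier in electronic energy above the separated molecules at ωB97M-V/def2-TZVP//B3LYP-D3(BJ)/def2-SVP in the gas phase came out 3.8 kcal/mol too low.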